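The forecaster could see the two structures and the bonds that change, and it could see no number of the calculation: no length, no bond order, no orbital energy and no energy of any point on the path. What it had before it, as drawn, was `F[C:8][F:6].COC(=O)C[C:9]#[C:3]c1ccccc1>>COC(=O)C[C:9]1=[C:3](c2ccccc2)[C@:8]1(F)[F:6]`. As drawn, from left to right, this step is an addition of a singlet carbene to an alkyne (a cyclopropene forms). Partner A is `F[C:8][F:6]`, which bears F6 and C8, and partner B is `COC(=O)C[C:9]#[C:3]c1ccccc1`, which bears C3 and C9. In partner A the carbon C8 carries two fluorine atoms and has only those two bonds. In partner B the triple bond joins C3 and C9; C3 carries the phenyl group, and C9 carries a methylene group that leads on to the ester group. C8-C9 and C8-C3 form in this step, and the triple bond between C3 and C9 is drawn as a ring double bond in the product. The product as drawn holds a three-membered ring.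

The forecaster began with the height of the barrier. It reasoned that lone pairs on the fluorine atoms would donate into the empty orbital on C8 and leave partner A a sluggish electrophile. It expected partner B to be a poorer partner than an alkene, because its pi system would be held more tightly. The forecaster concluded that a real barrier should stand above the complex of the two partners.

Turning to the geometry, the forecaster reasoned that the phenyl group would stabilize positive charge building up at C3. It assumed that the methylene group on C9 would be electronically neutral here. The electrophilic C8 should therefore lean toward C9. The forecaster expected C8-C9 to be the shorter of the two distances at the transition state, with C8-C3 noticeably longer. It also reasoned that both distances would remain far from their final ring values, and that the alkyne would be only slightly bent and stretched. It concluded that a step expected to be exothermic should have an early transition state.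

The optimised saddle point supplies the first test, the distance from C8 to C9. This structure has C8-C9 measuring 2.04 Å at the transition state. The forecast of 2.25 Å for C8-C9 is 0.21 Å longer than the calculated value. The other forming bond shows C8-C3 measuring 2.53 Å. The forecast of 2.55 Å for C8-C3 is 0.02 Å longer than the calculated value and counts as a hit. The closed ring has C8-C9 measuring 1.45 Å at the product end of the path and C8-C3 measuring 1.45 Å.

How far the bonds have come is a question for bond orders, and bond orders are Wiberg bond orders in the IAO basis and charges are IAO charges, at B3LYP-D3(BJ)/def2-SVP. The saddle point has a bond order of 0.35 for C8-C9 at the transition state and a bond order of 0.23 for C8-C3. The bonds that stay in place show a bond order of 2.40 for C9-C3 and a bond order of 1.06 for F6-C8. C8-C9 has covered 33% of the way to its product bond order, and C8-C3 has covered 21% of the way to its product bond order. The two forming bonds have made 27% of their change in bond order on average, with a synchronicity of 0.78 at the transition state. The blind forecast that the transition state would be early holds: this is an early transition state. As for the course of the path, the path runs in two stages through a single transition state, with no minimum between them. Along the path C8-C3 lags behind C8-C9.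

The cost of reaching this structure is the next question. Unless something else is named, an energy here is an electronic energy with zero-point energy at ωB97M-V/def2-TZVP on geometries from B3LYP-D3(BJ)/def2-SVP in the gas phase, and a barrier is counted from the complex of the two partners. The electronic distortion energy of partner B at B3LYP-D3(BJ)/def2-SVP in the gas phase, 5.8 kcal/mol, is larger than that of partner A, 0.7 kcal/mol. Against that cost stands an electronic interaction energy of -8.4 kcal/mol between the two distorted partners at the transition state at B3LYP-D3(BJ)/def2-SVP in the gas phase.

The frontier orbitals of the two partners come next. Partner A has the HOMO of partner A at -8.2 eV at B3LYP-D3(BJ)/def2-SVP and the LUMO of partner A at -2.4 eV at B3LYP-D3(BJ)/def2-SVP. Partner B has the HOMO of partner B at -6.3 eV at B3LYP-D3(BJ)/def2-SVP and the LUMO of partner B at -1.0 eV at B3LYP-D3(BJ)/def2-SVP. The gap from the HOMO of partner A to the LUMO of partner B at B3LYP-D3(BJ)/def2-SVP, 7.2 eV, is larger than the gap from the HOMO of partner B to the LUMO of partner A at B3LYP-D3(BJ)/def2-SVP, 4.0 eV. The flow of charge between the two runs as follows in the calculation: partner A has taken up 0.14 e of charge at the transition state, and partner B has given up 0.14 e of charge at the transition state.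

Across the whole step, the calculation arrives at a reaction energy of -44.3 kcal/mol in electronic energy with zero-point energy between the minima at the two ends of the path at ωB97M-V/def2-TZVP//B3LYP-D3(BJ)/def2-SVP in the gas phase. The height of the barrier remains to be stated. On the geometries optimised at B3LYP-D3(BJ)/def2-SVP, the saddle point's and those of the minima on both sides, the barrier in electronic energy with zero-point energy above the complex of the two partners in the gas phase comes to 4.8 kcal/mol at B3LYP-D3(BJ)/def2-SVP, 4.8 kcal/mol at B3LYP-D3(BJ)/6-31G(d), 3.5 kcal/mol at PBE0-D3(BJ)/def2-SVP, 7.6 kcal/mol at ωB97X-D/6-311+G(d,p) and 8.9 kcal/mol at ωB97M-V/def2-TZVP. The blind forecast of 17.0 kcal/mol for the barrier in electronic energy with zero-point energy above the complex of the two partners at ωB97M-V/def2-TZVP//B3LYP-D3(BJ)/def2-SVP in the gas phase lies 8.1 kcal/mol over the calculated value.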